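`CC[S@@:5]([CH2:2][CH3:6])=[N:1]C(=O)c1ccccc1F`

A: Sulfur S5 carries two ethyl groups and a double bond to N1, and N1 bears a benzoyl group with a fluorine on the ring carbon beside the one holding the carbonyl. One ethyl group supplies the reacting atoms: C2 sits on S5, C6 sits on C2, and H6 sits on C6.

B: And the step as drawn?

A: The step is `CC[S@@:5]([CH2:2][CH3:6])=[N:1]C(=O)c1ccccc1F>>[CH2:6]=[CH2:2].CC[S:5][NH:1]C(=O)c1ccccc1F`

B: Which bonds change?

A: H6-N1 forms, H6-C6 breaks and C2-S5 breaks. C6-C2 rises to a double bond, and N1-S5 drops to a single bond.

B: What kind of step is that?

A: As drawn, from left to right, this step is a syn elimination of a sulfilimine over five centres, the nitrogen taking the beta hydrogen, giving an alkene and a sulfenamide.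

B: What would one have expected from these structures alone?

A: The forecaster reasoned that electrons from C2-S5 should flow onto sulfur as N1 is protonated. The forecaster thought that this charge neutralisation would hold the barrier down. It reasoned that the acyl group on N1 would weaken the nitrogen as an internal base and would raise the barrier. It expected no help from the remote fluorinated ring or from the unactivated beta carbon.

B: And the timing?

A: The forecaster expected the proton transfer to lead, with H6-C6 changing ahead of H6-N1. It pictured the transition state sitting roughly midway. The forecaster assumed a single saddle with all the bond changes in one continuous stage.

B: Before any numbers, what are the terms?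

A: The setting, unless another is named: electronic energy, B3LYP-D3(BJ)/def2-SVP, the gas phase, with a barrier measured from the minimum at the reactant end of the path. Bond orders are Wiberg bond orders in the IAO basis. Look at H6 between C6 and N1, and at C2 on S5.

B: Where do those atoms stand partway along?

A: Once 27% of the stretch of the path in which the bonds change lies behind, the electronic energy at B3LYP-D3(BJ)/def2-SVP in the gas phase has come to 16.1 kcal/mol above the minimum at the reactant end of the path; H6-N1 measures 1.85 Å (bond order 0.09), H6-C6 measures 1.11 Å (0.84), C2-S5 measures 2.09 Å (0.77).

B: Where does the transition state lie?

A: The transition state is reached at 58% of the stretch of the path in which the bonds change.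

B: And H6 and C2 at that point?

A: Once 58% of the stretch of the path in which the bonds change lies behind, the electronic energy at B3LYP-D3(BJ)/def2-SVP in the gas phase has come to 25.3 kcal/mol above the minimum at the reactant end of the path; H6-N1 measures 1.41 Å (bond order 0.37), H6-C6 measures 1.30 Å (0.52), C2-S5 measures 2.39 Å (0.45). The blind forecast that the transition state would be central holds: early or late is judged here by the bond orders: on average the three forming and breaking bonds have come 47% of their way at the transition state (early under 40%, late over 60%), which makes it central; the place on the way, in per cent of the stretch, is a second measure.

B: Do the bonds change together or one after the other?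

A: H6-C6 and H6-N1 are about equally far along at the transition state, and C2-S5 and H6-C6 are about equally far along at the transition state. H6-N1 is half changed at 60% of the stretch of the path in which the bonds change, H6-C6 is half changed at 59% of that stretch and C2-S5 is half changed at 58% of that stretch. As to the sequence, the blind forecast that H6-C6 would change before H6-N1 along the path stays open: the calculation does not settle it.

B: And the overall shape?

A: The forecast that the path would run in one stage holds: along the path the bonds change in one stage.

B: How high is the barrier?

A: The calculation finds a barrier of 35.4 kcal/mol at ωB97M-V/def2-TZVP//B3LYP-D3(BJ)/def2-SVP in the gas phase, in electronic energy, above the minimum at the reactant end of the path. Beside it stands a barrier of 25.3 kcal/mol at B3LYP-D3(BJ)/def2-SVP in the gas phase, in electronic energy, above the minimum at the reactant end of the path. The blind forecast of 28.0 kcal/mol for the barrier in electronic energy above the minimum at the reactant end of the path at B3LYP-D3(BJ)/def2-SVP in the gas phase lies 2.7 kcal/mol over the calculated value.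

B: And the two ends of the path?

A: At 58% of the stretch of the path in which the bonds change, the path is not yet at its end: the energy there lies 31.3 kcal/mol above the minimum at the product end of the path. The calculation gives a reaction energy of -6.0 kcal/mol at B3LYP-D3(BJ)/def2-SVP in the gas phase, in electronic energy, between the minima at the two ends of the path.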